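The bonds to be made in `[CH:8]#[N+:7][S-:2].C1C[C:5](=[O:3])C1>>C1C[C:5]2(C1)[CH:8]=[N:7][S:2][O:3]2` are C8-C5 and S2-O3, and the drawing takes C8-N7 from a triple to a double bond and C5-O3 from a double to a single bond. The step drawn here, read from left to right, is a 1,3-dipolar cycloaddition of a nitrile sulfide to a carbonyl group. This way round is one of two ways in which these two partners could add; calculation alone does not settle which way such partners take in an experiment. The nitrile sulfide `[CH:8]#[N+:7][S-:2]` is the parent one: C8 carries a single hydrogen, N7 bears the formal positive charge and S2 the formal negative charge. The ketone `[O:3]=[C:5]1CCC1` is cyclobutanone, with its carbonyl carbon C5 in a four-membered ring between two methylene carbons and O3 as the carbonyl oxygen. In `[CH:8]1=[N:7][S:2][O:3][C:5]12CCC2` a new five-membered ring holds C5, C8, N7, S2 and O3 and shares C5 with the four-membered ring. C5 is now a spiro centre, and the formal charges are gone. Barriers from the separated molecules, in electronic energy, in the gas phase, on geometries optimised at B3LYP-D3(BJ)/def2-SVP. At B3LYP/def2-SVP this step's barrier is 21.4 kcal/mol, at B3LYP-D3(BJ)/def2-SVP 15.9 kcal/mol: a move by -5.5 kcal/mol. The 52 steps of its class computed alike show -7.7 kcal/mol in the median for that change, eight of ten between -9.1 kcal/mol and -6.0 kcal/mol: this step lies over the upper end of that span. For a next step computed alike expect the barrier at B3LYP-D3(BJ)/def2-SVP within 1.7 kcal/mol of its barrier at B3LYP/def2-SVP plus the class's median: the sum lay that near in eight of ten or more of the steps counted. Before anything is added, this step's two barriers stand 5.5 kcal/mol apart; the class's median added gives a sum of 13.7 kcal/mol, 2.2 kcal/mol away: outside the allowance. The 52 steps counted do not include this step.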